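The bonds to be made and broken lie among five labelled atoms in `CO[C:6](=[CH2:7])[N-:2][N+:5]#[C:1]C>>CO[C:6]1=[N:2][N:5]=[C:1](C)[CH2:7]1`. As drawn, from left to right, this step is a 1,5-electrocyclisation of an N-vinyl nitrile imine. One bond forms, C1-C7, and it joins the two ends of an open chain. That chain, in the single reactant `[CH2:7]=[C:6]([N-:2][N+:5]#[C:1]C)OC`, runs C7, C6, N2, N5, C1. C7 is a methylene end, doubly bonded to C6. C6 carries the methoxy group and is singly bonded to N2. N2 has no hydrogen and bears the formal negative charge. Its neighbour N5 bears the formal positive charge and is triply bonded to C1. C1 carries a methyl group, and this group and the methoxy group are the two substituents on the chain. Three further changes can be read from the drawn structures. C1-N5 drops to a double bond, C6-C7 drops to a single bond, and N2-C6 rises to a double bond. N2 and N5 are joined by a single bond as drawn on both sides, and the drawing shows no bond broken outright. The product `CO[C:6]1=[N:2][N:5]=[C:1](C)[CH2:7]1` is a five-membered ring, closed by the new bond from C1 to C7, and it carries no formal charge on either nitrogen. C7 now bears C1, C6 and two hydrogens as a ring methylene group. C1 now has three neighbours, N5, C7 and its methyl group, and C6 has N2, C7 and its methoxy group.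

Gas phase, electronic energies, barriers from the reactant at its lowest located minimum; the geometries come from B3LYP-D3(BJ)/def2-SVP. This step's barrier reads 15.6 kcal/mol at B3LYP-D3(BJ)/def2-SVP and 14.8 kcal/mol at B3LYP-D3(BJ)/def2-TZVP, a move by -0.8 kcal/mol. The class's own record, 52 steps computed alike: a median move of -1.1 kcal/mol, eight of ten from -1.4 kcal/mol to -0.9 kcal/mol: this step lies over the upper end of that span. Add the class's median to a barrier at B3LYP-D3(BJ)/def2-SVP: in eight of ten or more of these steps the sum lay within 0.3 kcal/mol of the barrier at B3LYP-D3(BJ)/def2-TZVP; on a next step of the class allow for as much. This step's own sum, 14.5 kcal/mol, misses its barrier at B3LYP-D3(BJ)/def2-TZVP by 0.3 kcal/mol: within the allowance; the allowance is the longer of the span's two sides, so a step beyond the span's nearer end can still lie within the allowance; with nothing added the two barriers lie 0.8 kcal/mol apart; this step is one of the 52 steps counted.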